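What does it take to walk from the left-hand structure on our board to the right-hand one? Here is the drawing: `C[Si-:5](C)[S@@H+:3]c1ccc(C(F)(F)F)cc1>>C[SiH:5](C)[S:3]c1ccc(C(F)(F)F)cc1`. As drawn, from left to right, this step is a shift of a hydrogen from sulfur to silicon in the Lewis adduct of a silylene with a single thiol molecule, the second half of the insertion into the S-H bond, computed in the gas phase.

Let us read the structures slowly. On the left, Si5 carries two methyl groups and a formal minus charge, while S3 carries a formal plus charge, H3 and a benzene ring with a trifluoromethyl group para to sulfur. On the right, both formal charges are gone, and the former H3 sits on Si5. Si5 and S3 stay joined throughout. So Si5-H3 forms and S3-H3 breaks, and we have two questions for the saddle point. Does one of these two bonds run ahead of the other? And where between the two ends does the saddle point lie?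

Let us take the geometry of that point. The optimised structure has lengths of 1.74 Å for Si5-H3 and 1.57 Å for S3-H3 at the transition state. Now we need a scale for the bonds: bond orders are Wiberg bond orders in the IAO basis and charges are IAO charges, at B3LYP-D3(BJ)/def2-SVP. On that scale, Si5-H3 has covered 50% of the way to its product bond order at the transition state, and S3-H3 has covered 49% of the way to its product bond order. We can now answer the first question: at the transition state, Si5-H3 and S3-H3 are about equally far along. For the second, the transition state is central.

What about the formal minus and plus that we drew on Si5 and S3? The calculation places a charge of 0.31 e on Si5 at the reactant end of the path and a charge of 0.19 e on S3. Moving along to the saddle point, we find a charge of 0.55 e on Si5 at the transition state and a charge of -0.03 e on S3.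

That leaves the energy of our walk, both the pass and the end of the road. Here, energies are given in enthalpy at ωB97X-D/def2-SVP//B3LYP-D3(BJ)/def2-SVP in the gas phase and a barrier is counted from the minimum at the reactant end of the path, unless something else is named. For the climb, the calculation gives a barrier that comes to 5.2 kcal/mol in enthalpy above the minimum at the reactant end of the path at ωB97X-D/def2-SVP//B3LYP-D3(BJ)/def2-SVP in the gas phase. The walk closes with a reaction energy that comes to -60.0 kcal/mol in enthalpy between the minima at the two ends of the path at ωB97X-D/def2-SVP//B3LYP-D3(BJ)/def2-SVP in the gas phase.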